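We put `C/[CH:3]=[CH:4]/[O:6][CH2:2][CH:7]=[CH2:5]` on the board next to `C[C@@H:3]([CH2:5][CH:7]=[CH2:2])[CH:4]=[O:6]`, and the forecaster thought at once of a shift around six atoms. Reading the labels, the six are C3, C4, O6, C2, C7 and C5. C3-C5 forms, and O6-C2 breaks. C4-O6 rises to a double bond and C2-C7 rises to a double bond. C3-C4 drops to a single bond, and so does C7-C5. A methyl group stands on C3, the carbon that becomes the stereocentre of the aldehyde.

Let us follow the forecaster a little way. The forecaster reasoned that the methyl group would cost little in the chair. It reasoned that a weak donor on C3 should bring the barrier slightly below that of the unsubstituted parent. The forecaster saw no polar group that might help, so it expected a barrier in the usual range for thermal rearrangements of simple ethers of this kind.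

On the geometry, the forecaster pictured the carbon-oxygen bond as clearly stretched beyond its normal length, while it expected the new carbon-carbon contact to be still long. The forecaster judged the release of energy to be moderate, and it thought that both bonds would stand about midway. From that it concluded that the transition state should be central.

Now we turn to the calculation itself, geometry before energy. The six reacting atoms close into a ring, a chair, and the saddle point carries a single imaginary frequency of 437i cm-1. The breaking bond starts as O6-C2 measuring 1.42 Å at the reactant end of the path, and the new bond ends as C3-C5 measuring 1.54 Å at the product end of the path. Between these two ends, the calculation gives C3-C5 at 2.35 Å and O6-C2 at 1.92 Å at the transition state.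

How far has each bond changed at that point? A word on terms: by bond order is meant the Wiberg bond order in the IAO basis, by charge the IAO charge, at B3LYP-D3(BJ)/def2-SVP. The calculation gives O6-C2 with a bond order of 0.44 at the transition state and C3-C5 with a bond order of 0.30. In terms of progress, O6-C2 stands at 54% of its change in bond order, and C3-C5 stands at 31% of its change in bond order. As the calculation has it, at the transition state, O6-C2 is further along than C3-C5. For the pair, on average the two forming and breaking bonds stand at 42% of their change in bond order at the transition state. The four bonds of the frame are in between as well: the calculation gives C4-O6 with a bond order of 1.40 and C2-C7 with a bond order of 1.38, then C3-C4 with a bond order of 1.48 and C7-C5 with a bond order of 1.55. We also find a synchronicity of 0.73 at the transition state, and along the path the bonds change in one stage. What does the oxygen carry while its bond is being given up? The calculation puts -0.33 e on O6 at the reactant end of the path and -0.41 e on O6 at the transition state.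

Now the energies, and the convention for them: barriers are counted from the reactant at its lowest located minimum; unless something else is named they are given in electronic energy, in the gas phase, at ωB97M-V/def2-TZVP//B3LYP-D3(BJ)/def2-SVP. For the climb the calculation gives a 32.1 kcal/mol barrier in electronic energy above the reactant at its lowest located minimum at ωB97M-V/def2-TZVP//B3LYP-D3(BJ)/def2-SVP in the gas phase. Across the whole step it gives a reaction energy of -17.7 kcal/mol in electronic energy between the separate, relaxed molecules of the two sides at ωB97M-V/def2-TZVP//B3LYP-D3(BJ)/def2-SVP in the gas phase.

That leaves us to go through the guesses one at a time. On the new carbon-carbon contact: the blind forecast of 2.25 Å for C3-C5 at the transition state came out 0.10 Å too short, which counts as a hit. On the carbon-oxygen bond: the forecast of 1.92 Å for O6-C2 came out exactly right, which counts as a hit. On the look of the saddle point: the blind forecast that the transition state would be central holds: this is a central transition state. On the height of the climb: the blind forecast of 27.0 kcal/mol for the barrier in electronic energy above the reactant at its lowest located minimum at ωB97M-V/def2-TZVP//B3LYP-D3(BJ)/def2-SVP in the gas phase came out 5.1 kcal/mol too low.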